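`C=[N:2][CH2:6][C:7](C)(O)[O:4]C`

Let us begin with the ring of four reacting atoms, N2, C6, C7 and O4, and with the reaction as drawn: `C=[N:2][CH2:6][C:7](C)(O)[O:4]C>>C=[N:2][C:7](C)(O)[CH2:6][O:4]C`. Take the left side. N2 carries a doubly bonded carbon on one side and C6 on the other. C6 is joined to C7, and C7 bears a methyl group, a hydroxyl group and the methoxy oxygen O4. Now take the right side. N2 is bonded to C7, and O4 is bonded to C6. So the nitrogen and the oxygen have traded their carbons, while the bond between the two carbons stays in place. What changes, then? Two bonds form, C7-N2 and C6-O4, and two bonds break, C7-O4 and C6-N2. All of this you can read off the drawing. How the change runs along the path is the open matter, so we will walk it from the reactant end to the product end.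

For what comes, note that the level is B3LYP-D3(BJ)/def2-SVP in the gas phase and the energies are given in electronic energy, unless something else is named; a barrier is counted from the minimum at the reactant end of the path. Note too that the bond orders are of Wiberg's kind, in the IAO basis and the charges are IAO charges.

Now keep your eye on the two bonds that must break, C7-O4 and C6-N2. 27% into the stretch of the path in which the bonds change, the electronic energy at B3LYP-D3(BJ)/def2-SVP in the gas phase stands at 58.4 kcal/mol above the minimum at the reactant end of the path; C7-N2 is 2.39 Å long (bond order 0.03), C6-O4 is 2.23 Å long (0.05), C7-O4 is 2.05 Å long (0.51), C6-N2 is 1.66 Å long (0.85).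

Where does the transition state lie? The transition state lies at 50% of the stretch of the path in which the bonds change. How high is that saddle point? In the calculation the climb comes out as a barrier of 86.0 kcal/mol in electronic energy above the minimum at the reactant end of the path at B3LYP-D3(BJ)/def2-SVP in the gas phase. Beside it the calculation sets a barrier of 92.5 kcal/mol in electronic energy above the minimum at the reactant end of the path at ωB97M-V/def2-TZVP//B3LYP-D3(BJ)/def2-SVP in the gas phase. And how far have the four bonds come there? The four forming and breaking bonds have made 50% of their change in bond order at the transition state, on average: by that measure (under 40% early, over 60% late) it is central; where it lies on the way, in per cent of the stretch, is another measure. What about C7, with one bond going and one coming? At the transition state, C7-N2 is less advanced than C7-O4.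

Do the four bonds change together, or one after the other? Along the path C7-O4 changes before C7-N2, and along the path C7-O4 changes before C6-O4. On the nitrogen's side, along the path C6-N2 changes before C7-N2. The path has a single stage.

Turn now to the two new bonds at the opposite corners of the ring, C7-N2 and C6-O4. 76% into the stretch of the path in which the bonds change, the electronic energy at B3LYP-D3(BJ)/def2-SVP in the gas phase stands at 51.9 kcal/mol above the minimum at the reactant end of the path; C7-N2 is 2.09 Å long (bond order 0.60), C6-O4 is 1.55 Å long (0.85), C7-O4 is 2.30 Å long (0.03), C6-N2 is 2.33 Å long (0.05). At 76% of that stretch the path is not yet at its end: the energy there lies 53.9 kcal/mol above the minimum at the product end of the path. For the whole step, the calculation gives a reaction energy of -2.0 kcal/mol in electronic energy between the minima at the two ends of the path at B3LYP-D3(BJ)/def2-SVP in the gas phase.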